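Look first at what surrounds the reacting atoms in `CC(=O)N(C)[C@H]1C[C@H:8]2[CH:2]=[N:5][C@@H:3]1[N:9]=[N:1]2>>CC(=O)N(C)[C@H]1C[CH:8]=[CH:2][N:5]=[CH:3]1.[N:1]#[N:9]`. C3 carries N9 and the ring nitrogen N5, and its third neighbour is the carbon that bears the amide group. C8 carries N1, and its other two neighbours are a methylene carbon and C2. C2 is double-bonded to N5, and N9 is double-bonded to N1, so the two nitrogens form a bridge between C8 and C3.

Now compare the two sides of the arrow. C8-N1 and N9-C3 break, so N1 and N9 leave as `N#N`. What remains is the ring `CC(=O)N(C)[C@H]1C[CH:8]=[CH:2][N:5]=[CH:3]1`, where C8-C2 rises to a double bond, C3-N5 rises to a double bond and N5-C2 drops to a single bond.

The step drawn here, read from left to right, is a retro-Diels-Alder loss of dinitrogen from the bicyclic adduct of an azine and an alkene.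

What should happen, going by the structures alone? The forecaster reasoned that both bridgehead bonds would lengthen within a single stage, with no intermediate. It argued that the driving force should be large, and it concluded that the transition state would be central. For the barrier the forecaster reasoned that the conjugation developing in the diene part should lower the cost. The two bridgeheads differ, you will have noticed, and that mattered for the sequence. The forecaster reasoned that the lone pair of N5 should help any electron deficiency or radical character developing at C3, and it expected N9-C3 to stretch ahead of C8-N1.

Now follow the path. From here on, unless something else is named, an energy here is an electronic energy at B3LYP-D3(BJ)/def2-SVP in the gas phase and a barrier is counted from the minimum at the reactant end of the path. The bond orders are of Wiberg's kind, in the IAO basis and the charges are IAO charges. The two bonds to watch are C8-N1 and N9-C3. 1% into the stretch of the path in which the bonds change, the electronic energy at B3LYP-D3(BJ)/def2-SVP in the gas phase stands at 1.2 kcal/mol above the minimum at the reactant end of the path; C8-N1 is 1.59 Å long (bond order 0.86), N9-C3 is 1.56 Å long (0.88).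

Where does the transition state lie? The transition state comes at 26% of the stretch of the path in which the bonds change. The blind forecast that the transition state would be central does not hold: judged by how far the bond changes have come at the transition state, 38% on average (under 40% early, over 60% late), the transition state is early; the per cent of the stretch says where it lies on the way, which is another measure.

How high is the climb? The calculation offers a barrier that comes to 10.1 kcal/mol in electronic energy above the minimum at the reactant end of the path at ωB97M-V/def2-TZVP//B3LYP-D3(BJ)/def2-SVP in the gas phase. Beside it stands a barrier that comes to 7.0 kcal/mol in electronic energy above the minimum at the reactant end of the path at B3LYP-D3(BJ)/def2-SVP in the gas phase. The blind forecast of 28.0 kcal/mol for the barrier in electronic energy above the minimum at the reactant end of the path at B3LYP-D3(BJ)/def2-SVP in the gas phase turned out 21.0 kcal/mol too high.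

How many stages does the path have? The blind forecast that the path would run in one stage holds: the path has a single stage.

Take each breaking bond in turn. C8-N1 has made half of its change by 32% of the stretch of the path in which the bonds change, and N9-C3 has made half of its change by 36% of that stretch.

Do the two bonds change together or one after the other? The blind forecast that N9-C3 would change before C8-N1 along the path stays open: the calculation does not settle it.

Go on along the path and stay with C8-N1 and N9-C3. 76% into the stretch of the path in which the bonds change, the electronic energy at B3LYP-D3(BJ)/def2-SVP in the gas phase stands at 14.1 kcal/mol below the minimum at the reactant end of the path; C8-N1 is 2.36 Å long (bond order 0.09), N9-C3 is 2.25 Å long (0.12).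

From the point at 76% of that stretch the energy has 19.7 kcal/mol yet to fall to the minimum at the product end of the path. The step shows a reaction energy that comes to -33.8 kcal/mol in electronic energy between the minima at the two ends of the path at B3LYP-D3(BJ)/def2-SVP in the gas phase.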